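Bonds to make and bonds to break, named by atom label, start from this drawing: `CC(=O)[N-:1][N+:7](C)=[CH2:2].COC(=O)[CH:9]=[CH2:3]>>COC(=O)[C@@H:9]1[N:1](C(C)=O)[N:7](C)[CH2:2][CH2:3]1`. As drawn, from left to right, this step is a 1,3-dipolar cycloaddition of an azomethine imine to an alkene.

The left side holds two molecules. In the azomethine imine, N1 carries the negative charge and an acetyl group, N7 carries the positive charge and a methyl group, and C2 is a methylene end joined to N7 by a double bond. The alkene is methyl acrylate: C3 is its methylene end, and C9 carries one hydrogen and the methoxycarbonyl group.

Two bonds form, C2-C3 and N1-C9. As drawn, no bond breaks. C2-N7 drops to a single bond, and C3-C9 drops to a single bond.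

The right side holds one molecule, a saturated five-membered ring with two neighbouring nitrogens. Its ring atoms run N1, N7, C2, C3, C9 and back to N1. N1 and N7 carry no formal charge here. C2 and C3 are methylene groups in this ring, and N1 is an amide nitrogen bonded to C9, the ring carbon with the ester group. C9 is drawn as a stereocentre with one configuration, and it carries a hydrogen.

The energies are electronic, in the gas phase; the geometries come from B3LYP-D3(BJ)/def2-SVP and stay the same at both levels; by reaction energy is meant the difference between the separate, relaxed molecules of the two sides. This step's reaction energy is -46.9 kcal/mol at M06-2X/def2-TZVP and -49.4 kcal/mol at ωB97M-V/def2-TZVP: a shift of -2.5 kcal/mol. Over 238 counted steps of this class, the shift has its median at -2.9 kcal/mol; -3.4 kcal/mol to -2.3 kcal/mol holds eight of ten; among those counted, this step lies inside that span. Given a further step of the class, take 2.9 kcal/mol off the value at M06-2X/def2-TZVP, and the result estimates its reaction energy at ωB97M-V/def2-TZVP, allowing 0.6 kcal/mol, as far as that span reaches from the median; it is the shift's spread that the margin measures: how near either level comes to the true value is another matter. Applied to this step, the rule turns -46.9 kcal/mol into -49.8 kcal/mol (less 2.9 kcal/mol); at ωB97M-V/def2-TZVP the calculation gives -49.4 kcal/mol; 0.4 kcal/mol apart, inside the margin.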